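Which bonds change in each of the two reactions drawn below, where are the two alike on the page, and what does the calculation find for each?

The starting structure of the first reaction is `C1N[C@@H:7]([C:5]#[N:3])[C@H:13]1[CH3:10]`, and the starting structure of the second reaction is `C[C:11](=[O:9])/[C:12](C)=[N:6]/O`.

The first molecule is a saturated ring of four atoms: one nitrogen that carries a hydrogen, and three carbons. Two of the ring carbons are labelled, C7 and C13, and they are direct neighbours. C7 stands next to the ring nitrogen and bears a cyano group, carbon C5 and nitrogen N3, drawn with a triple bond. C13 bears a methyl group whose carbon is C10, and one of its three hydrogens is named H10. The remaining ring carbon is an unlabelled methylene group between C13 and the ring nitrogen. Both C7 and C13 are drawn as stereocentres. The product side is `C(N[CH:7]=[C:5]=[NH:3])[CH:13]=[CH2:10]`. C10-H10 breaks and N3-H10 forms: the named hydrogen leaves the methyl carbon and ends on the nitrogen of the former cyano group. C13-C7 breaks, and with it the ring is opened. Three other bonds stay in place with a new order. C10-C13 rises to a double bond, C7-C5 rises to a double bond, and C5-N3 drops from a triple bond to a double bond. What stands at the end is an open chain. One end is a terminal alkene, C13 and C10. The other end is a run of two double bonds that share C5, from C7 to N3, with the former H10 on N3. Between the two ends lie the unlabelled methylene group and the amine nitrogen, both untouched. Neither stereocentre remains. At the saddle point the reacting atoms H10, C10, C13, C7, C5 and N3 form a ring of six.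

The second starting molecule is an open chain of four carbons. C11 is a ketone carbon, double-bonded to oxygen O9 and bearing a methyl group. Its neighbour C12 bears the other methyl group and is double-bonded to nitrogen N6, and N6 carries a hydroxyl group: an oxime next to a ketone. The product is `C[c:11]1[o:9][n:6](O)[c:12]1C`. N6-O9 forms, and no bond breaks. The new bond ties the ketone oxygen to the oxime nitrogen and closes a ring. The product ring has four members. They are O9, C11, C12 and N6. The drawing writes these ring atoms in lower-case letters and assigns no single or double bond within the ring. At the saddle point the reacting atoms form a ring of four. Both methyl groups and the hydroxyl group stand on the same atoms at the start and at the end, and every hydrogen stays with its partner.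

Now the likenesses. Each reaction is an isomerisation: the atoms of the starting molecule are all found again in one product molecule. Each starting molecule holds a multiple bond between carbon and nitrogen, and in each the nitrogen of that bond receives the new bond. A four-membered ring appears in both. The differences are several. The first reaction starts from the four-membered ring and opens it; the second starts from a chain and ends with such a ring. The first molecule contains two nitrogens and no oxygen, the second one nitrogen and two oxygens. In the first reaction two bonds break and one forms; in the second one forms and none breaks. The new bond of the first reaction goes to a hydrogen, the new bond of the second joins two heavy atoms. Read off the two drawings, in the first reaction a hydrogen is among the atoms whose bonds form or break, in the second reaction none is; both start from one molecule and end as one.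

All barriers here stand at ωB97M-V/def2-TZVP on geometries from B3LYP-D3(BJ)/def2-SVP in the gas phase; each barrier is counted from the minimum at the reactant end of the path. Temperature 298.15 K; zero-point and thermal terms from a frequency calculation at B3LYP-D3(BJ)/def2-SVP. The barrier of the first reaction, kind by kind, in kcal/mol: 59.2 (electronic energy), 54.7 (with zero-point energy), 54.4 (enthalpy), 55.5 (free energy, harmonic, 1 atm), 55.4 (free energy, low modes after Grimme, 1 M). The second reaction's barrier in kcal/mol: electronic energy 63.9; with zero-point energy 63.0; enthalpy 62.5; free energy (harmonic, 1 atm) 64.4; free energy (low modes after Grimme, 1 M) 63.5. Moving the standard state from 1 atm to 1 M leaves both free-energy barriers as they are: in each reaction one species goes in and one saddle point comes out. What is left of the last step once the standard state is set aside, -0.1 in the first reaction and -0.9 kcal/mol in the second, is the low modes' treatment after Grimme.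

For the shift of H10 from carbon C10 to nitrogen N3 the calculation finds that the first reaction's zero-point step, -4.5 kcal/mol, lies between the first and the last tenth of the 624 reactions from one molecule, where a hydrogen goes from carbon to nitrogen: median -3.9, first and last tenth -4.9 and -3.1 kcal/mol. The closure that joins N6 to O9 is set against another group: among the 2,894 reactions from one molecule with no hydrogen among the atoms whose bonds form or break, whose changing bonds close a ring of four, the zero-point step has a median of -1.9 and its first and last tenth at -3.3 and -0.8 kcal/mol: the second reaction's, -0.9 kcal/mol, lies between these two tenths. Hydrogen shift beside ring closure, computed alike: adding zero-point energy moves the first reaction's barrier by -4.5 and the second reaction's by -0.9 kcal/mol: the first reaction's step is the lower by 3.6 kcal/mol. Counted off the drawings, the cyano-substituted ring has eight bonds to hydrogen and the oxime seven; the first reaction has eight modes above 2,500 cm-1 in the reactant and seven at the saddle point; the second has seven and seven; in both the first count equals the number of bonds to hydrogen atoms. With C10-H10 among the bonds that break, the modes above 2,500 cm-1 move the first reaction's barrier by -4.2 and the second's by -0.3 kcal/mol: the first reaction's part is the lower by 3.9 kcal/mol; all other modes together move the first's by -0.3 and the second's by -0.6 kcal/mol. Looking beyond the two molecules, the zero-point step is the lower where a hydrogen is among the atoms whose bonds form or break, as in 79 of 100 pairs of this kind. In the first reaction the bond to hydrogen that is being broken has lost its stiff stretch at the saddle point: that motion has become the way over the barrier; half a quantum of a stretch near 3,000 cm-1, some 4 kcal/mol, is no longer there to be paid. Ring opening with hydrogen shift on one side, ring closure on the other: the second reaction's barrier is the higher in both: by 4.7 kcal/mol in electronic energy and by 8.1 kcal/mol in free energy (low modes after Grimme, 1 M), a gap wider by 3.4 kcal/mol.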